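In `C/[N+:6]([O-:9])=[CH:5]/C1CC1.C/[CH:1]=[CH:3]\[N+](=O)[O-]>>C[N:6]1[O:9][C@@H:3]([N+](=O)[O-])[C@@H:1](C)[C@@H:5]1C1CC1`, C5 carries a cyclopropyl group and sits next to N6, which carries a methyl group and O9. On the other partner, C1 carries a methyl group and C3 a nitro group. The step drawn here, read from left to right, is a 1,3-dipolar cycloaddition of a nitrone to an alkene. C5-C1 and O9-C3 are the two new bonds, and they close a ring of five atoms. C5-N6 drops to a single bond, and so does C1-C3.

What should these groups do to the climb? The forecaster reasoned that the nitro group on C3 would lower the barrier. It reasoned that the methyl group on C1 and the nearby cyclopropyl group on C5 would work against that at the forming carbon-carbon bond. The forecaster expected one concerted barrier from these opposing effects. It expected the reaction to run clearly downhill. The forecaster reasoned that the three neighbouring substituted carbons of the product would give part of that energy back.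

What has to be known first is which barrier is meant. For the answer we take the setting, unless another is named: electronic energy, ωB97M-V/def2-TZVP//B3LYP-D3(BJ)/def2-SVP, the gas phase, with a barrier measured from the separated molecules. In that setting the calculation finds a barrier of 12.1 kcal/mol at ωB97M-V/def2-TZVP//B3LYP-D3(BJ)/def2-SVP in the gas phase, in electronic energy, above the separated molecules. The blind forecast of 14.0 kcal/mol for the barrier in electronic energy above the separated molecules at ωB97M-V/def2-TZVP//B3LYP-D3(BJ)/def2-SVP in the gas phase was 1.9 kcal/mol too high, which counts as a hit.

Is a bare electronic energy the quantity to trust? Vibrations still have to be counted. Zero-point energy brings a barrier of 13.7 kcal/mol at ωB97M-V/def2-TZVP//B3LYP-D3(BJ)/def2-SVP in the gas phase, in electronic energy with zero-point energy, above the separated molecules. Enthalpy comes next, with a barrier of 13.0 kcal/mol at ωB97M-V/def2-TZVP//B3LYP-D3(BJ)/def2-SVP in the gas phase, in enthalpy, above the separated molecules. Free energy is the sterner test, and the computed value is a barrier of 28.1 kcal/mol at ωB97M-V/def2-TZVP//B3LYP-D3(BJ)/def2-SVP in the gas phase, in free energy (harmonic, 1 atm), above the separated molecules.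

How far can the soft vibrations be trusted? The treatment of low modes after Grimme gives each vibration an entropy between that of a harmonic oscillator and that of a free rotor, closer to the rotor the softer the vibration, while zero-point energy and enthalpy stay harmonic. With that treatment the calculation has a barrier of 27.9 kcal/mol at ωB97M-V/def2-TZVP//B3LYP-D3(BJ)/def2-SVP in the gas phase, in free energy (low modes after Grimme, 1 atm), above the separated molecules. Another standard state gives a barrier of 26.0 kcal/mol at ωB97M-V/def2-TZVP//B3LYP-D3(BJ)/def2-SVP in the gas phase, in free energy (low modes after Grimme, 1 M), above the separated molecules.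

One question remains: counted from where? Starting from the complex, the computed climb is a barrier of 18.9 kcal/mol at ωB97M-V/def2-TZVP//B3LYP-D3(BJ)/def2-SVP in the gas phase, in electronic energy, above the complex of the two partners. On the free-energy side, that zero carries a barrier of 21.1 kcal/mol at ωB97M-V/def2-TZVP//B3LYP-D3(BJ)/def2-SVP in the gas phase, in free energy (low modes after Grimme, 1 atm), above the complex of the two partners.

Where does the step lead? The step has a -38.3 kcal/mol reaction energy at ωB97M-V/def2-TZVP//B3LYP-D3(BJ)/def2-SVP in the gas phase, in electronic energy, between the separate, relaxed molecules of the two sides. The blind forecast of -24.0 kcal/mol for the reaction energy in electronic energy between the separate, relaxed molecules of the two sides at ωB97M-V/def2-TZVP//B3LYP-D3(BJ)/def2-SVP in the gas phase was 14.3 kcal/mol too high. The path has a -27.3 kcal/mol reaction energy at ωB97M-V/def2-TZVP//B3LYP-D3(BJ)/def2-SVP in the gas phase, in electronic energy, between the minima at the two ends of the path. It also has a -19.6 kcal/mol reaction energy at B3LYP-D3(BJ)/def2-SVP in the gas phase, in electronic energy, between the minima at the two ends of the path.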